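Start with the drawing, and with the groups on the reacting atoms: `C[CH:6](C)[C:9](C)(C)[N+:8](C)(C)[O-:5]>>C[C:6](C)=[C:9](C)C.C[N:8](C)[OH:5]`. The step drawn here, read from left to right, is a Cope elimination. What sits on C6? Two methyl groups, the hydrogen H6 and the bond to C9. Its neighbour C9 holds two methyl groups of its own and bears no hydrogen at all; its fourth bond runs to N8. N8 carries two methyl groups as well, and then O5. Mark the formal charges as you go: plus on N8, minus on O5. The reactant `CC(C)C(C)(C)[N+](C)(C)[O-]` is one neutral molecule with those two opposite charges on neighbouring atoms, and you can count six methyl groups on it.

Which bonds must change? Read the labels across the arrow. H6 is on C6 at the left and on O5 at the right: H6-C6 breaks and H6-O5 forms. Does the step draw on the methyl hydrogens next to C9? No, H6 is the only hydrogen that moves. C9-N8 breaks as well, and that parts the nitrogen from the carbon skeleton. C6-C9 rises to a double bond.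

What comes out? You get two neutral molecules, with no formal charge on either. One is the alkene `C[C:6](C)=[C:9](C)C`, whose new double bond joins C6 and C9, each now bearing two methyl groups and nothing else. The other is `C[N:8](C)[OH:5]`, whose new bond is H6-O5; N8 now bears its two methyl groups and O5.

On geometries from B3LYP-D3(BJ)/def2-SVP throughout: electronic energies in the gas phase, with barriers from the reactant at its lowest located minimum. +1.6 kcal/mol: by so much this step's barrier moves from B3LYP/def2-SVP, 12.3 kcal/mol, to B3LYP-D3(BJ)/def2-SVP, 13.9 kcal/mol. The 58 steps of its class computed alike show +0.6 kcal/mol in the median for that change, eight of ten between -0.2 kcal/mol and +1.3 kcal/mol: this step lies over the upper end of that span. What to allow for on a next step of this class computed alike: 0.8 kcal/mol around the barrier at B3LYP/def2-SVP with the class's median added, as in eight of ten or more of these steps. For this step the sum did not come within the allowance: 12.9 kcal/mol, 1.0 kcal/mol from its barrier at B3LYP-D3(BJ)/def2-SVP; with nothing added the two barriers lie 1.6 kcal/mol apart; this step is itself among the 58 steps counted. On the same geometries the more reliable ωB97M-V/def2-TZVP gives this step a barrier of 24.5 kcal/mol.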